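`N#CC[C:5]1=[C:2](C(F)(F)F)[CH2:9][O:1][C:6](=O)[CH2:8]1>>N#CC[C:5]([C:2](C(F)(F)F)=[CH2:9])=[CH2:8].O=[C:6]=[O:1]`

`O=[C:6]1[CH2:8][C:5](c2cccnc2)=[C:2](C(F)(F)F)[CH2:9][O:1]1>>O=[C:6]=[O:1].FC(F)(F)[C:2]([C:5](c1cccnc1)=[CH2:8])=[CH2:9]`

The two reactions drawn here belong to one class: read from left to right, each is a retro-hetero-Diels-Alder loss of carbon dioxide from a 3,6-dihydro-2-pyranone to a diene.

The reacting core is the same in the cyanomethyl member and the 3-pyridyl member. Each reactant is built on a six-membered ring that contains one ring oxygen, an ester carbonyl group and one carbon-carbon double bond. Going round the ring from the oxygen, the atoms are O1, the carbonyl carbon C6, the methylene carbon C8, the alkene carbons C5 and C2, and the methylene carbon C9, which is joined back to O1. A trifluoromethyl group stands on C2 in both members. Two bonds break as drawn, C8-C6 and C9-O1, and the ring opens at both. C5-C2 drops to a single bond, while C8-C5 and C2-C9 each rise to a double bond, and O1-C6 rises to a double bond as well. The one group changed is the substituent on C5: a cyanomethyl group, joined through its methylene carbon, in the cyanomethyl member, and a 3-pyridyl group, joined through a ring carbon, in the 3-pyridyl member. C5 is an end of neither breaking bond; it stands directly next to C8, which loses its bond to C6. Each reaction gives two products: carbon dioxide, made up of C6, O1 and the carbonyl oxygen, and an open-chain diene whose chain runs C8, C5, C2, C9, with the trifluoromethyl group on C2 and the changed group on C5.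

For either member a barrier is the height above the reactant at its lowest located minimum; no structure is optimised anew for either level: the geometries are those of B3LYP-D3(BJ)/def2-SVP; no lower barrier is named where the two lie within 1.0 kcal/mol; the barriers are given in electronic energy, in the gas phase.

At B3LYP-D3(BJ)/def2-SVP the calculation gives 40.3 kcal/mol for the cyanomethyl member and 38.3 kcal/mol for the 3-pyridyl member: the 3-pyridyl member has the lower barrier, by 2.0 kcal/mol.

The cyanomethyl member comes to a barrier of 45.6 kcal/mol at ωB97M-V/def2-TZVP, the 3-pyridyl member to one of 44.0 kcal/mol; between the two lies a gap of 1.6 kcal/mol, the 3-pyridyl member being the lower.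

Between B3LYP-D3(BJ)/def2-SVP and ωB97M-V/def2-TZVP the two barriers move by +5.3 kcal/mol (the cyanomethyl member) and +5.7 kcal/mol (the 3-pyridyl member): the gap (the 3-pyridyl member's barrier less the cyanomethyl member's) goes from -2.0 kcal/mol to -1.6 kcal/mol and so moves by 0.4 kcal/mol.

Across 387 counted pairs of 306 reactions in this class, 5.7 kcal/mol is the median size of a barrier's move and 0.6 kcal/mol that of a gap's; eight of ten gaps move by 1.3 kcal/mol or less; of the 267 pairs whose gap is called at B3LYP-D3(BJ)/def2-SVP, the order at ωB97M-V/def2-TZVP is the same in 226, the reverse in none and too close to call in 41; this pair is one of those counted.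

When a further pair of the class is taken up, what the gap is at B3LYP-D3(BJ)/def2-SVP serves as the estimate at ωB97M-V/def2-TZVP, and eight of ten stay within 1.3 kcal/mol of that; the barriers themselves move at least twice as far: 5.7 kcal/mol in the median against 0.6 kcal/mol; none of these numbers says how accurate either level is.

The gap of this pair moves by 0.4 kcal/mol, which lies within the 1.3 kcal/mol that covers eight cases of ten; the 3-pyridyl member has the lower barrier at B3LYP-D3(BJ)/def2-SVP and at ωB97M-V/def2-TZVP alike: the order holds.

How often such an estimate holds was counted on some computed cases of the class; for further cases it may hold less often.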